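At first sight the forecaster thought of a four-membered ring with a double bond on its outside. The step as drawn is `COC(OC)/C(C)=[C:1]1\[CH2:2][C:8](=O)[O:3]1>>COC(OC)C(C)=[C:1]=[CH2:2].O=[C:8]=[O:3]`. As drawn, from left to right, this step is a loss of carbon dioxide from a 4-alkylidene beta-lactone to an allene.

The ring holds C1, C2, C8 and O3. C2 is a methylene carbon, C8 is the carbonyl carbon, and O3 is the ring oxygen. C1 carries the outer double bond, and the far carbon of that double bond bears a methyl group and a dimethoxymethyl group. Those groups stand on the same carbons on both sides of the arrow. Two ring bonds break, C2-C8 and O3-C1. C2-C1 rises to a double bond, which leaves C1 in the middle of the allene with C2 as its methylene end. C8-O3 rises to a double bond as well, and these two atoms leave with the carbonyl oxygen as carbon dioxide.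

The forecaster reasoned that O3-C1 would run ahead, since positive character at C1 should be stabilized by the attached alkene and alkyl groups, but was mistaken about the alkene: the charge at C1 would be that of a vinyl cation, which its own π bond cannot stabilize. The forecaster expected O3-C1 to be the longer of the two at the transition state, with C2-C8 stretched less. In line with that view of the alkene, the forecaster judged that the alkylidene substitution at C1 would bring the barrier below that of a simple lactone. The forecaster expected a thermal process that would need heating but go cleanly. The forecaster argued that forming a very stable carbon dioxide molecule would make the step strongly exothermic and would push the transition state toward the reactant side. The forecaster thought that stretching two bonds would keep it from being very early. The forecaster concluded that the transition state would be central.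

Now the calculation. By bond order is meant the Wiberg bond order in the IAO basis, by charge the IAO charge, at B3LYP-D3(BJ)/def2-SVP. How far does each ring bond stretch on the way to the saddle point? For the carbon-carbon bond of the ring, the path runs from a C2-C8 distance of 1.53 Å at the reactant end of the path to a C2-C8 distance of 1.76 Å at the transition state. The forecast of 1.92 Å for C2-C8 was 0.16 Å too long. The path takes the carbon-oxygen bond of the ring from an O3-C1 distance of 1.41 Å at the reactant end of the path to an O3-C1 distance of 2.21 Å at the transition state. The forecast of 2.02 Å for O3-C1 was 0.19 Å too short.

How high is the climb to that structure? Energies are given in electronic energy at ωB97X-D/def2-TZVP//B3LYP-D3(BJ)/def2-SVP in the gas phase, unless something else is named, and a barrier is counted from the minimum at the reactant end of the path. Keeping the structures of the saddle point and of the minima on both sides as B3LYP-D3(BJ)/def2-SVP gave them, the barrier in electronic energy above the minimum at the reactant end of the path in the gas phase is 46.8 kcal/mol at B3LYP-D3(BJ)/def2-SVP, 54.7 kcal/mol at M06-2X/6-31G(d), 52.3 kcal/mol at PBE0-D3(BJ)/def2-SVP, 54.2 kcal/mol at ωB97X-D/def2-SVP and 50.6 kcal/mol at ωB97X-D/def2-TZVP. The blind forecast of 37.0 kcal/mol for the barrier in electronic energy above the minimum at the reactant end of the path at ωB97X-D/def2-TZVP//B3LYP-D3(BJ)/def2-SVP in the gas phase was 13.6 kcal/mol too low.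

Next comes the medium around the molecule. For toluene, going from the gas phase to a conductor-like polarizable continuum model of toluene at B3LYP-D3(BJ)/def2-SVP, in electronic energy, lowers the barrier, counted from the reactant at its lowest located minimum, by 2.3 kcal/mol. For acetonitrile, going from the gas phase to a conductor-like polarizable continuum model of acetonitrile at B3LYP-D3(BJ)/def2-SVP, in electronic energy, lowers the barrier, counted from the reactant at its lowest located minimum, by 4.3 kcal/mol.

What do the bonds look like at the saddle point itself? The bond order of O3-C1 at the transition state, 0.18, is smaller than that of C2-C8, 0.58. Beside these stand a C2-C1 bond order of 1.29 at the transition state and a C8-O3 bond order of 1.48. Charge on the ring oxygen is the next thing to read, and that atom appears as O3 with a charge of -0.34 e at the reactant end of the path and then as O3 with a charge of -0.53 e at the transition state. The motion that carries the molecule over the saddle point comes with a single imaginary frequency of 748i cm-1. C2-C8 makes up 63% of the stretching of the two breaking bonds in the imaginary mode, and O3-C1 makes up 37% of the stretching of the two breaking bonds in the imaginary mode.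

How far have the breaking bonds come by this point? C2-C8 stands at 38% of its change in bond order at the transition state, and O3-C1 stands at 82% of its change in bond order. The two breaking bonds have made 60% of their change in bond order on average, and the calculation gives a synchronicity of 0.64 at the transition state. Along the path the bonds change in one stage. The blind forecast that the transition state would be central does not hold: this is a late transition state.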